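Notes to self on this step. The forecaster could see the structures, the bonds that change, the level, the medium and the question asked, and it could see no number of the calculation. So start where it started, with the drawing.

The step as drawn is `C/[N+:5]([CH2-:6])=[CH:4]/c1ccc(F)cc1.C[CH:8]=[CH2:1]>>C[N:5]1[CH2:6][CH2:1][C@@H:8](C)[C@@H:4]1c1ccc(F)cc1`. The step drawn here, read from left to right, is a 1,3-dipolar cycloaddition of an azomethine ylide to an alkene. Partner A is `[CH2-:6]/[N+:5](C)=[CH:4]\c1ccc(F)cc1`, which bears C4, N5 and C6, and partner B is `[CH2:1]=[CH:8]C`, which bears C1 and C8.

Reading the drawing: N5 carries a methyl group, holds the formal positive charge and stands between C4 and C6. C4 carries one hydrogen and the aryl ring with its fluorine. C6 is a bare methylene end with the formal negative charge. In partner B, C8 carries the methyl group and C1 is the terminal methylene. Two bonds form, C4-C8 and C6-C1. C4-N5 and C8-C1 each drop to a single bond. The product has a ring of five atoms, N5, C6, C1, C8 and C4, with the aryl ring still on C4 and a methyl group each on C8 and N5.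

The forecaster reasoned that a high-lying, electron-rich dipole should add readily even to an alkene with no activating group. It reasoned that the missing withdrawing group on partner B would still leave a real barrier to climb. The forecaster reasoned that the start of two strong carbon-carbon bonds and a stable ring should keep the cost to the dipole down. It expected the two forming bonds to differ at the transition state. The forecaster expected C4-C8 to be the longer contact, since it would join two carbons that each carry a group. C6-C1 would join two unsubstituted methylene carbons, and it should be the shorter contact. The forecaster concluded that a strongly exothermic step with so reactive a dipole would reach its transition state early. Both distances should still be long at that point, next to the final single bonds.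

On to the calculation and the height of the climb. What follows is electronic energy at ωB97M-V/def2-TZVP on geometries from B3LYP-D3(BJ)/def2-SVP in the gas phase, with each barrier counted from the complex of the two partners, wherever nothing else is named. For the climb itself the calculation gives a 7.8 kcal/mol barrier above the complex of the two partners, in electronic energy at ωB97M-V/def2-TZVP//B3LYP-D3(BJ)/def2-SVP in the gas phase. The blind forecast of 13.0 kcal/mol for the barrier in electronic energy above the complex of the two partners at ωB97M-V/def2-TZVP//B3LYP-D3(BJ)/def2-SVP in the gas phase was 5.2 kcal/mol too high. Over the whole path there is a reaction energy that comes to -68.2 kcal/mol between the minima at the two ends of the path, in electronic energy at ωB97M-V/def2-TZVP//B3LYP-D3(BJ)/def2-SVP in the gas phase.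

The saddle point on this path has a single imaginary frequency of 365i cm-1. Along the path the bonds change in one stage.

Now the new contacts at that saddle point, one at a time. Take the aryl-bearing end: the computed geometry has C4-C8 measuring 2.48 Å at the transition state. The forecast of 2.38 Å for C4-C8 was 0.10 Å too short, which counts as a hit. At the methylene end the geometry has C6-C1 measuring 2.36 Å. The forecast of 2.20 Å for C6-C1 was 0.16 Å too short. The product gives the reference for these two contacts, with C4-C8 measuring 1.55 Å at the product end of the path and C6-C1 measuring 1.54 Å. The motion across the saddle point involves both: C4-C8 makes up 37% of the stretching of the two forming bonds in the imaginary mode, and C6-C1 makes up 63% of the stretching of the two forming bonds in the imaginary mode.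

What about the two partners as separate molecules? Their frontier levels include the HOMO of partner A at -4.4 eV at B3LYP-D3(BJ)/def2-SVP and the LUMO of partner B at 0.4 eV at B3LYP-D3(BJ)/def2-SVP. The gap from the HOMO of partner A to the LUMO of partner B at B3LYP-D3(BJ)/def2-SVP, 4.8 eV, is smaller than the gap from the HOMO of partner B to the LUMO of partner A at B3LYP-D3(BJ)/def2-SVP, 6.0 eV.

Next, the cost of reshaping the partners: the electronic distortion energy of partner B at B3LYP-D3(BJ)/def2-SVP in the gas phase, 5.8 kcal/mol, is smaller than that of partner A, 9.5 kcal/mol. Against that stands an electronic interaction energy of -14.6 kcal/mol between the two distorted partners at the transition state at B3LYP-D3(BJ)/def2-SVP in the gas phase.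

How far have the bonds come, and where has charge gone? Bond orders are Wiberg bond orders in the IAO basis and charges are IAO charges, at B3LYP-D3(BJ)/def2-SVP. Across the two partners, partner A has given up 0.10 e of charge at the transition state, and partner B has taken up 0.10 e of charge at the transition state. The forming bonds show C4-C8 with a bond order of 0.25 at the transition state and C6-C1 with a bond order of 0.31. The old framework shows C4-N5 with a bond order of 1.26 and C8-C1 with a bond order of 1.63. The two forming bonds have made 27% of their change in bond order on average, with a synchronicity of 0.90 at the transition state. The blind forecast that the transition state would be early holds: the transition state is early.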